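Bonds to make and break, by label, in `C[C:6]1=[CH:5][CH2:7][C:9](C(=O)C(F)(F)F)=[CH:8][CH2:1]1>>C[c:6]1[cH:5][cH:7][c:9](C(=O)C(F)(F)F)[cH:8][cH:1]1.[H][H]`, come straight off the drawing. The step drawn here, read from left to right, is a loss of dihydrogen from a cyclohexa-1,4-diene to an arene. H7-H1 is the one new bond, and it is a whole molecule by itself: dihydrogen, the small product on the right. Two bonds break, H7-C7 and C1-H1. On the left stands a single molecule, a carbocycle of six ring atoms with two ring double bonds, carrying a methyl group and a trifluoroacetyl group. C7 and C1 are its two ring methylene carbons, para to each other. Each holds one hydrogen named here and one unnamed hydrogen on the left, and each has just the unnamed one on the right. The two named hydrogens start out on different carbons, and the new bond joins them. The trifluoroacetyl group stands on C9, a ring neighbour of C7, and the methyl group stands on C6, a ring neighbour of C1. The large product on the right is a benzene ring with these two groups para to each other. C7-C5, C7-C9, C6-C1 and C1-C8, drawn single on the left, gain double-bond character in that ring. C5-C6 and C8-C9, drawn double on the left, are plain arene ring bonds on the right. Throughout this class one molecule becomes two; a reaction energy here is the product side's energy less the reactant side's, taken between the separate, relaxed molecules of the two sides; geometries, harmonic frequencies and energies are all computed at B3LYP-D3(BJ)/def2-SVP in the gas phase; 298.15 K, every species an ideal gas at 1 atm. A correction of -14.6 kcal/mol leads from this step's reaction energy of 0.8 kcal/mol in electronic energy to -13.8 kcal/mol in free energy. -8.9 kcal/mol is the entropy term by itself: splitting one molecule into two trades vibration for translation and rotation; the remaining -5.7 kcal/mol of the correction comes from zero-point energy and thermal enthalpy. Over all 8,144 computed steps in which one molecule becomes two, whatever their class, none larger than 24 non-hydrogen atoms, the median of the corrections is -15.1 kcal/mol and four in five fall between -17.1 kcal/mol and -13.3 kcal/mol; for a step whose class is not counted, that gives: electronic reaction energy less 15.1 kcal/mol, margin 2.0 kcal/mol. The margin is too narrow for some kinds of splitting, though, which take off about 18 kcal/mol. The 117 steps counted for this class have their median correction at -13.8 kcal/mol, and four in five of the corrections lie between -15.3 kcal/mol and -13.3 kcal/mol; the step told here stands inside that range. To estimate the reaction energy in free energy of a further step of this class, take 13.8 kcal/mol off its electronic reaction energy and allow 1.5 kcal/mol, as far as that range reaches from the median; neither margin says how accurate a reaction energy is at this level: each measures the spread of the correction. This step by the coarser rule: -14.3 kcal/mol, against -13.8 kcal/mol from the calculation, a gap of 0.5 kcal/mol, inside that rule's margin of 2.0 kcal/mol. The class's rule yields 0.8 kcal/mol less 13.8 kcal/mol, that is -13.0 kcal/mol, and leaves 0.8 kcal/mol to the computed -13.8 kcal/mol: inside the class's margin of 1.5 kcal/mol; on this step the rule by the count of molecules is the closer of the two.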